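How high is the barrier of this step, and how far does that number depend on the level of theory?

The ring of six atoms in which the bonds change at the saddle point is the place to begin, and the reaction as drawn shows where it comes from: `N#C[C:7]([CH:2]=[CH2:3])=[CH2:8].C[C:5](c1ccccc1)=[S:1]>>C[C@@:5]1(c2ccccc2)[CH2:3][CH:2]=[C:7](C#N)[CH2:8][S:1]1`. Its atoms, going round, are C3, C2, C7, C8, S1 and C5. As drawn, from left to right, this step is a hetero-Diels-Alder reaction of a diene with a thiocarbonyl compound. C7 carries the cyano group, and C5 carries a methyl group and the phenyl group. Two bonds form, C3-C5 and C8-S1. C5-S1 drops to a single bond, C3-C2 drops to a single bond, C7-C8 drops to a single bond, and C2-C7 rises to a double bond. The transition state has the endo shape, with phenyl as the reference group.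

The saddle point and the minima on both sides were optimised at B3LYP-D3(BJ)/def2-SVP, and every other level is a single point on those geometries. How high does the saddle point lie at each level? And how far does each level stand from the geometry's own?

One convention comes before any number: unless something else is named, an energy here is an electronic energy at B3LYP-D3(BJ)/def2-SVP in the gas phase and a barrier is counted from the separated molecules. The geometry's own level yields a barrier of 5.0 kcal/mol at B3LYP-D3(BJ)/def2-SVP in the gas phase, in electronic energy, above the separated molecules. The same functional with another basis set comes to a barrier of 5.7 kcal/mol at B3LYP-D3(BJ)/6-31G(d)//B3LYP-D3(BJ)/def2-SVP in the gas phase, in electronic energy, above the separated molecules. A second functional on the original basis set brings a barrier of 10.5 kcal/mol at ωB97X-D/def2-SVP//B3LYP-D3(BJ)/def2-SVP in the gas phase, in electronic energy, above the separated molecules. The remaining single point changes both functional and basis set, and there the calculation arrives at a barrier of 12.4 kcal/mol at ωB97M-V/def2-TZVP//B3LYP-D3(BJ)/def2-SVP in the gas phase, in electronic energy, above the separated molecules.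

Now the energy between the two sides of the reaction, with the levels in the same sequence. The geometry's own level yields a -36.6 kcal/mol reaction energy at B3LYP-D3(BJ)/def2-SVP in the gas phase, in electronic energy, between the separate, relaxed molecules of the two sides. Its partner with the other basis set comes to a -35.9 kcal/mol reaction energy at B3LYP-D3(BJ)/6-31G(d)//B3LYP-D3(BJ)/def2-SVP in the gas phase, in electronic energy, between the separate, relaxed molecules of the two sides. The second functional brings a -42.7 kcal/mol reaction energy at ωB97X-D/def2-SVP//B3LYP-D3(BJ)/def2-SVP in the gas phase, in electronic energy, between the separate, relaxed molecules of the two sides. The remaining single point arrives at a -40.1 kcal/mol reaction energy at ωB97M-V/def2-TZVP//B3LYP-D3(BJ)/def2-SVP in the gas phase, in electronic energy, between the separate, relaxed molecules of the two sides.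

Take the barriers once again, this time as shifts against the geometry's own level. To begin, with B3LYP-D3(BJ)/def2-SVP as the reference, B3LYP-D3(BJ)/6-31G(d)//B3LYP-D3(BJ)/def2-SVP moves the barrier, counted from the separated molecules, by no more than 0.7 kcal/mol, in electronic energy in the gas phase: the two values count as about the same. Next, with B3LYP-D3(BJ)/def2-SVP as the reference, ωB97X-D/def2-SVP//B3LYP-D3(BJ)/def2-SVP gives a barrier, counted from the separated molecules, that is 5.5 kcal/mol higher, in electronic energy in the gas phase. Finally, with B3LYP-D3(BJ)/def2-SVP as the reference, ωB97M-V/def2-TZVP//B3LYP-D3(BJ)/def2-SVP gives a barrier, counted from the separated molecules, that is 7.4 kcal/mol higher, in electronic energy in the gas phase.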